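The 1,3-dioxolan-2-yl member is `C1C[C:5](=[O+:1][O-:7])C1.C1COC(C[OH:4])O1>>C1C[C:5]([O:1][OH:7])([O:4]CC2OCCO2)C1`, and the propyl member is `C1C[C:5](=[O+:1][O-:7])C1.CCCC[OH:4]>>CCCC[O:4][C:5]1([O:1][OH:7])CCC1`.

The two reactions shown share their class: either one, taken from left to right as drawn, is an addition of the O-H bond of a single water or alcohol molecule across a carbonyl oxide, computed in the gas phase.

One group is changed between the two reactions: the alcohol of the 1,3-dioxolan-2-yl member bears a 1,3-dioxolan-2-yl group where the alcohol of the propyl member bears a propyl group. On the left-hand side of each reaction stand two molecules: the carbonyl oxide, a four-membered carbon ring whose C5 is double-bonded to a positively charged O1, with a negatively charged O7 on O1, and the alcohol, with H4 on O4. On the right-hand side stands one neutral molecule, in which C5 carries both O4 and O1, with O7 on O1 and the former H4 on O7. Two bonds are new, C5-O4 and O7-H4. O4-H4 is lost, and C5-O1 drops to a single bond. The changed group stands on none of the atoms whose bonds change, and next to none of them. On the left-hand side a methylene carbon lies between the group and O4 of the alcohol; on the right-hand side the same methylene carbon lies between the group and O4, which is now the link to C5 of the ring.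

Which member has the lower, that is the more negative, reaction energy is said only for differences above 1.0 kcal/mol; either member's reaction energy is a difference between the separate, relaxed molecules of the two sides: right-hand side less left-hand side; at neither level is a structure relaxed again: reactants and products stand as optimised at B3LYP-D3(BJ)/def2-SVP; the reaction energies compared are electronic ones, for the gas phase.

At B3LYP-D3(BJ)/def2-SVP the reaction energy of the 1,3-dioxolan-2-yl member is -55.5 kcal/mol and that of the propyl member -51.5 kcal/mol: the 1,3-dioxolan-2-yl member is lower in reaction energy by 4.0 kcal/mol.

For the reaction energy at ωB97M-V/def2-TZVP the calculation returns -53.2 kcal/mol for the 1,3-dioxolan-2-yl member and -49.9 kcal/mol for the propyl member, so that the 1,3-dioxolan-2-yl member lies 3.3 kcal/mol lower.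

The propyl member's reaction energy less the 1,3-dioxolan-2-yl member's equals the energy of an exchange on paper, in which the propyl member's reaction runs forwards and the 1,3-dioxolan-2-yl member's backwards.

The shifts from B3LYP-D3(BJ)/def2-SVP to ωB97M-V/def2-TZVP are +2.3 kcal/mol (the 1,3-dioxolan-2-yl member) and +1.6 kcal/mol (the propyl member); the difference reads +4.0 kcal/mol at B3LYP-D3(BJ)/def2-SVP and +3.3 kcal/mol at ωB97M-V/def2-TZVP and so changes by 0.7 kcal/mol.

In this class, where 156 pairs of 119 reactions are counted, this change of level shifts a reaction energy by 1.4 kcal/mol and the difference within a pair by 1.1 kcal/mol, median sizes; in eight pairs out of ten the difference changes by at most 1.8 kcal/mol; 99 pairs can be ranked at B3LYP-D3(BJ)/def2-SVP, and at ωB97M-V/def2-TZVP the ranking is unchanged in 85, reversed in 1 and lost, as too close, in 13; this pair is one of the pairs counted for the class.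

In the case of one more pair from this class, the difference at B3LYP-D3(BJ)/def2-SVP is kept as the estimate at ωB97M-V/def2-TZVP, with 1.8 kcal/mol either way covering eight cases out of ten; of the 99 ranked pairs the ranking survives in 85; single reaction energies are shifted more, but less than twice as much: 1.4 kcal/mol against 1.1 kcal/mol in the median; whether either level is right in itself, these counts do not say.

In this pair the difference changes by 0.7 kcal/mol, within the rule's 1.8 kcal/mol; the 1,3-dioxolan-2-yl member stays the lower member, at B3LYP-D3(BJ)/def2-SVP and at ωB97M-V/def2-TZVP.

How often such an estimate holds was counted on some computed cases of the class; for further cases it may hold less often.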